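Which bonds form and break in this step, between which labelled atoms, and what does each reacting atom carry on either side?

On the left, in `FC(F)c1cc[c:9]([O:2]/[CH:1]=[N:4]/c2ccccc2)cc1`, a difluoromethyl group stands para to C9 on a benzene ring. C9 is the ring carbon that bears O2, and O2 links it to C1. C1 carries one hydrogen and a double bond to N4, and N4 carries a phenyl ring as its second neighbour. The molecule is an aryl formimidate, with an oxygen and a nitrogen on the same carbon. On the right stands `FC(F)c1cc[c:9]([N:4](c2ccccc2)[CH:1]=[O:2])cc1`, a formamide whose nitrogen bears two aryl rings. The step drawn here, read from left to right, is a Chapman rearrangement.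

On the product side, C9-N4 is the new bond, and C9-O2 is gone. C9 passes from O2 to N4, and the ring that bears the difluoromethyl group now stands on nitrogen. N4 has three neighbours in the product: C9, C1 and a carbon of the phenyl ring. O2 has lost its link to the ring and has C1 as its one neighbour. O2-C1 rises to a double bond, which makes O2 a carbonyl oxygen. C1-N4 drops to a single bond, which makes C1 a formyl carbon with its hydrogen, O2 and N4 around it.

The energies are electronic, in the gas phase; reaction energies are differences between the reactant and the product, each at its lowest located minimum; one set of geometries, optimised at B3LYP-D3(BJ)/def2-SVP, serves both levels. From B3LYP-D3(BJ)/def2-SVP to B3LYP-D3(BJ)/def2-TZVP this step's reaction energy goes from -17.9 kcal/mol to -17.7 kcal/mol, a shift of +0.2 kcal/mol. Among the 151 steps counted for this class, shifts run from +0.2 kcal/mol to +1.6 kcal/mol in eight cases of ten, with a median of +1.0 kcal/mol; this step, one of those counted, lies at the lower end of that span. As to a further step of the class, the estimate of the reaction energy at B3LYP-D3(BJ)/def2-TZVP is the value at B3LYP-D3(BJ)/def2-SVP plus 1.0 kcal/mol, with a margin of 0.8 kcal/mol, as far as that span reaches from the median; the margin tells how well the one level can stand in for the other in this class, not how accurate either is. Applied to this step, the rule turns -17.9 kcal/mol into -16.9 kcal/mol (plus 1.0 kcal/mol); the calculation at B3LYP-D3(BJ)/def2-TZVP has -17.7 kcal/mol, 0.8 kcal/mol away, inside the margin.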